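Look first at what you have on the board. The diene is `COC/[CH:5]=[CH:9]/[CH:8]=[CH2:4]`, and the aldehyde is `FC(F)C[CH:2]=[O:6]`. Which groups sit on the reacting atoms? C5, one end of the diene, carries the methoxymethyl group, and C4, the other end, is a bare methylene end. Between them lie C9 and C8. On the aldehyde, C2 carries a hydrogen and the difluoroethyl group, and it is double-bonded to O6.

Now the fork. Either end of the diene can meet either end of the carbonyl group. On the ortho paths, C5-C2 and C4-O6 form, as drawn in `COC/[CH:5]=[CH:9]/[CH:8]=[CH2:4].FC(F)C[CH:2]=[O:6]>>COC[C@H:5]1[CH:9]=[CH:8][CH2:4][O:6][C@@H:2]1CC(F)F`. On the meta paths, C4-C2 and C5-O6 form, as drawn in `COC/[CH:5]=[CH:9]/[CH:8]=[CH2:4].FC(F)C[CH:2]=[O:6]>>COC[C@H:5]1[CH:9]=[CH:8][CH2:4][C@H:2](CC(F)F)[O:6]1`. Either way two bonds form and a six-membered ring closes: C9-C8 rises to a double bond, while C5-C9, C8-C4 and C2-O6 each drop to a single bond. Each pairing comes in an endo and an exo form, and you have four paths: exo ortho, exo meta, endo meta and endo ortho. Their products are `COC[C@H]1C=CCO[C@@H]1CC(F)F`, `COC[C@H]1C=CC[C@H](CC(F)F)O1`, `COC[C@H]1C=CC[C@@H](CC(F)F)O1` and `COC[C@H]1C=CCO[C@H]1CC(F)F`, in that order.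

What would you expect from the structures alone? The forecaster reasoned that the methoxymethyl group was a weak donor and that the largest frontier coefficient would sit on C4. It reasoned that C4 should pair with the electrophilic carbon C2, the meta pairing. The forecaster thought that a bond from C5 to C2 would join two substituted carbons, and it expected both ortho paths to lie above both meta paths. The forecaster argued that the saturated difluoroethyl chain offered no pi system to the endo form. It expected repulsion from that chain in the endo form, and it expected exo below endo within each regiochemistry, with the regiochemical gap the larger one.

Unless something else is named, barriers are counted from the separated molecules and given in electronic energy, in the gas phase, at ωB97M-V/def2-TZVP//B3LYP-D3(BJ)/def2-SVP. As to the four paths side by side, the blind forecast that the barriers would rise in the order the exo meta path, the endo meta path, the exo ortho path and the endo ortho path does not hold: in rising order of the barrier in electronic energy above the separated molecules at ωB97M-V/def2-TZVP//B3LYP-D3(BJ)/def2-SVP in the gas phase: the endo meta path, 21.3 kcal/mol; the endo ortho path, 22.7 kcal/mol, and the exo meta path, 22.9 kcal/mol, about the same; the exo ortho path, 26.0 kcal/mol.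

Now follow each path to its transition state, where the reacting atoms form a ring of six atoms. Bond orders are Wiberg bond orders in the IAO basis, at B3LYP-D3(BJ)/def2-SVP. Take exo ortho: C5-C2 has covered 46% of the way to its product bond order at the transition state of the exo ortho path, and C4-O6 has covered 39% of the way to its product bond order. The two forming bonds have made 43% of their change in bond order on average, and the transition state of the exo ortho path is central.

What of exo meta? C4-C2 has covered 48% of the way to its product bond order at the transition state of the exo meta path, and C5-O6 has covered 32% of the way to its product bond order. The two forming bonds have made 40% of their change in bond order on average, and the transition state of the exo meta path is early.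

Now endo meta: C4-C2 has covered 48% of the way to its product bond order at the transition state of the endo meta path, and C5-O6 has covered 31% of the way to its product bond order. The two forming bonds have made 40% of their change in bond order on average. At the transition state of the endo meta path, C4-C2 is further along than C5-O6, and the transition state of the endo meta path is early.

And endo ortho? C5-C2 has covered 47% of the way to its product bond order at the transition state of the endo ortho path, and C4-O6 has covered 37% of the way to its product bond order. The two forming bonds have made 42% of their change in bond order on average, and the transition state of the endo ortho path is central.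

How evenly do the two new bonds grow on each path? In rising order of the synchronicity at the transition state: the endo meta path, 0.79, and the exo meta path, 0.81, about the same; the endo ortho path, 0.88, and the exo ortho path, 0.91, about the same.

Back to the barriers, pair by pair. With the two endo paths side by side, the endo meta path is favoured over the endo ortho path, of the paths computed, and the barrier in electronic energy above the separated molecules at ωB97M-V/def2-TZVP//B3LYP-D3(BJ)/def2-SVP in the gas phase of the endo ortho path lies 1.4 kcal/mol above that of the endo meta path. For exo meta against endo meta, the barrier in electronic energy above the separated molecules at ωB97M-V/def2-TZVP//B3LYP-D3(BJ)/def2-SVP in the gas phase of the exo meta path lies 1.6 kcal/mol above that of the endo meta path. For exo ortho against endo meta, the barrier in electronic energy above the separated molecules at ωB97M-V/def2-TZVP//B3LYP-D3(BJ)/def2-SVP in the gas phase of the exo ortho path lies 4.7 kcal/mol above that of the endo meta path. Across the series you have a range of 4.7 kcal/mol between the lowest and the highest value of the barrier in electronic energy above the separated molecules at ωB97M-V/def2-TZVP//B3LYP-D3(BJ)/def2-SVP in the gas phase in the series.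

Now the reaction energies. In rising order of the reaction energy in electronic energy between the separate, relaxed molecules of the two sides at ωB97M-V/def2-TZVP//B3LYP-D3(BJ)/def2-SVP in the gas phase: the exo meta path, -31.2 kcal/mol, and the endo meta path, -30.7 kcal/mol, about the same; the exo ortho path, -28.4 kcal/mol; the endo ortho path, -27.2 kcal/mol. Does the reaction energy go along with the barrier here? Among the four paths, in three of the four pairs that differ in both, the lower barrier in electronic energy above the separated molecules at ωB97M-V/def2-TZVP//B3LYP-D3(BJ)/def2-SVP in the gas phase goes with the lower reaction energy between the separate, relaxed molecules of the two sides, in the other one with the higher; in one further pair the barrier differs though the reaction energy does not.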